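At the reactant end of the path, the four-membered ring of `N#Cc1cccc([C:5]2=[CH:4][C:8](=O)[CH2:9]2)c1` is intact. Its members are C5, C4, C8 and C9. C5 carries the benzene ring, whose cyano group stands meta to this link, and C5 is joined by a double bond to C4, which bears one hydrogen. C8 is the carbonyl carbon of the ring. C9 is a methylene carbon bonded to both C8 and C5.

The reaction as drawn is `N#Cc1cccc([C:5]2=[CH:4][C:8](=O)[CH2:9]2)c1>>N#Cc1cccc([C:5]([CH:4]=[C:8]=O)=[CH2:9])c1`.

As drawn, from left to right, this step is an electrocyclic ring opening of a cyclobutenone to a vinylketene.

Read from the two structures, C8-C9 breaks, so the four-membered ring opens. C4-C5 drops to a single bond. C8-C4 rises to a double bond, and C5-C9 rises to a double bond. C9 thereby becomes a methylene end on C5, and C8 becomes the middle carbon of the ketene unit, bonded to C4 and to the oxygen. C4 stands between C5 and C8 on both sides of the arrow, and the oxygen stays on C8. The benzene ring and its cyano group stay on C5 and are drawn alike in both structures.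

Two conventions apply to everything that comes next. Here, barriers are counted from the minimum at the reactant end of the path; unless something else is named they are given in electronic energy, in the gas phase, at B3LYP-D3(BJ)/def2-SVP. The bond orders are of Wiberg's kind, in the IAO basis. The path runs in one stage.

The bond to look at is C8-C9, the one drawn to break. 1% into the stretch of the path in which the bonds change, the electronic energy at B3LYP-D3(BJ)/def2-SVP in the gas phase stands at 7.6 kcal/mol above the minimum at the reactant end of the path; C8-C9 is 1.66 Å long (bond order 0.87).

At what point of the stretch is C8-C9 half changed? C8-C9 is half changed at 51% of the stretch of the path in which the bonds change.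

Where does the transition state lie? The transition state comes at 55% of that stretch.

How far has the bond change come at that saddle point? Judged by how far the bond change has come at the transition state, 56% (under 40% early, over 60% late), the transition state is central; the per cent of the stretch says where it lies on the way, which is another measure.

How high is the barrier that the ring opening has to pass? The climb comes out as a 25.1 kcal/mol barrier in electronic energy above the minimum at the reactant end of the path at B3LYP-D3(BJ)/def2-SVP in the gas phase. Beside it stands a 27.5 kcal/mol barrier in electronic energy above the minimum at the reactant end of the path at ωB97M-V/def2-TZVP//B3LYP-D3(BJ)/def2-SVP in the gas phase.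

How long is C8-C9 on the product side of the transition state, and what bond order does it keep there? 96% into the stretch of the path in which the bonds change, the electronic energy at B3LYP-D3(BJ)/def2-SVP in the gas phase stands at 12.4 kcal/mol above the minimum at the reactant end of the path; C8-C9 is 2.44 Å long (bond order 0.11). At 96% of that stretch the path is not yet at its end: the energy there lies 11.8 kcal/mol above the minimum at the product end of the path. The calculation finds a reaction energy in electronic energy between the minima at the two ends of the path at B3LYP-D3(BJ)/def2-SVP in the gas phase that comes to 0.6 kcal/mol.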